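An amine oxide nitrogen bearing two methyl groups sits at one end of an allyl chain, and a pyridine ring, joined through the carbon opposite its ring nitrogen, sits at the other end in `C[N+:9](C)([O-:3])[CH2:6]/[CH:7]=[CH:4]/c1ccncc1>>C[N:9](C)[O:3][C@H:4](c1ccncc1)[CH:7]=[CH2:6]`. As drawn, from left to right, this step is a [2,3]-Meisenheimer rearrangement of an allylic amine oxide. The molecule on the left is neutral overall but carries two formal charges: N9 is positive and O3 is negative. The methylene carbon C6 is bonded to N9, and it carries two hydrogens and no other substituent. C7 carries a single hydrogen, and the double bond between C7 and C4 is drawn trans. C4 carries the pyridine ring. O3 and C4 stand at the two ends of a five-atom chain, O3, N9, C6, C7, C4. The molecule on the right has no formal charge on N9 or O3: it is a hydroxylamine derivative whose oxygen links the dimethylamino group to a carbon bearing both the pyridine ring and a vinyl group. The new bond is C4-O3, between the oxide oxygen and the ring-bearing carbon. The bond lost is C6-N9. C7-C6 rises to a double bond, and C6 becomes the methylene end of the vinyl group. C4-C7 drops to a single bond. C4 is a stereocentre in the product, drawn as one enantiomer. In this class one molecule becomes another; both reaction energies are differences between the reactant and the product, each at its lowest located minimum, product side less reactant side; energies, geometries and harmonic frequencies alike come from B3LYP-D3(BJ)/def2-SVP, gas phase. The electronic reaction energy of this step, -12.8 kcal/mol, becomes -13.8 kcal/mol with zero-point energy: the correction amounts to -1.0 kcal/mol. Zero-point energy is what vibrations hold even at absolute zero; the number of molecules stays the same, so no free motion is traded for vibration: the correction comes from vibrations that have grown stiffer or softer. Taking every class together, over 14,077 computed steps in which one molecule becomes another, none larger than 26 non-hydrogen atoms, the corrections have their median at 0.0 kcal/mol; -0.9 kcal/mol to +1.8 kcal/mol holds four in five; for a step whose class is not counted, that gives: the electronic reaction energy as it stands, margin 1.8 kcal/mol. For the 33 steps counted in this class alone the correction has a median of -0.7 kcal/mol and spans -1.0 kcal/mol to -0.1 kcal/mol in four cases of five; the step told here stands at the lower end of that range. The reaction energy with zero-point energy of a further step of this class is estimated by its electronic reaction energy less 0.7 kcal/mol, the margin being 0.6 kcal/mol (how far that range reaches from its median); the two margins come from how far the corrections scatter; the error of the level itself is in neither. On this step the coarser rule adds nothing: -12.8 kcal/mol against -13.8 kcal/mol computed, 1.0 kcal/mol apart, inside the coarser rule's margin of 1.8 kcal/mol. Worked with the class's median, -12.8 kcal/mol less 0.7 kcal/mol comes to -13.5 kcal/mol, 0.3 kcal/mol from the computed -13.8 kcal/mol, inside the class's margin of 0.6 kcal/mol; on this step the class's rule is the closer of the two.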